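I start with the ring of five atoms in which the bonds change, and I write the step out in full: `Fc1ccccc1[C:7]#[N+:5][O-:6].CCO[C:8]#[CH:4]>>CCO[c:8]1[o:6][n:5][c:7](-c2ccccc2F)[cH:4]1`.

Now I walk around that ring. C7 is the carbon of the left-hand molecule. It carries the aromatic ring with the fluorine and is triply bonded to N5. N5 bears the positive charge and is joined to O6, which bears the negative charge. In the second molecule C8 carries the ethoxy group and C4 carries one hydrogen, and C8 and C4 are joined by a triple bond. The ends of these two chains meet. C7-C4 forms. O6-C8 forms. The ring then runs C7, N5, O6, C8, C4, and back to C7. In the product the ethoxy group stands on C8, next to O6, and the aromatic ring stands on C7, next to N5. C4 keeps its hydrogen.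

As drawn, from left to right, this step is a 1,3-dipolar cycloaddition of a nitrile oxide to an alkyne.

I have four questions. How high is the saddle point? How far does that number move when I keep the geometries and change the level? What does a continuum medium do to it? Where does the path end?

I need an energy now, and I fix the convention for it: the level is ωB97M-V/def2-TZVP//B3LYP-D3(BJ)/def2-SVP in the gas phase, the energies are given in electronic energy and a barrier is counted from the separated molecules, unless something else is named. The calculation finds a barrier that comes to 13.1 kcal/mol above the separated molecules, in electronic energy at ωB97M-V/def2-TZVP//B3LYP-D3(BJ)/def2-SVP in the gas phase.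

Next I line the levels up. With the saddle point and the minima on both sides kept as optimised at B3LYP-D3(BJ)/def2-SVP, the barrier in electronic energy above the separated molecules in the gas phase comes to 7.8 kcal/mol at B3LYP-D3(BJ)/def2-SVP, 13.3 kcal/mol at ωB97X-D/6-311+G(d,p), 14.8 kcal/mol at ωB97X-D/def2-TZVP and 13.1 kcal/mol at ωB97M-V/def2-TZVP.

I take each shift against the level of the geometries, one at a time. Set against B3LYP-D3(BJ)/def2-SVP, ωB97X-D/6-311+G(d,p)//B3LYP-D3(BJ)/def2-SVP raises the barrier, counted from the separated molecules, by 5.5 kcal/mol; both barriers are in electronic energy in the gas phase. I move to the other basis set. Set against B3LYP-D3(BJ)/def2-SVP, ωB97X-D/def2-TZVP//B3LYP-D3(BJ)/def2-SVP raises the barrier, counted from the separated molecules, by 7.0 kcal/mol; both barriers are in electronic energy in the gas phase.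

Last comes the medium. I begin with the first solvent and its two continuum models. At B3LYP-D3(BJ)/def2-SVP, in electronic energy, a conductor-like polarizable continuum model of acetonitrile in place of the gas phase raises the barrier, counted from the separated molecules, by 2.6 kcal/mol. I keep the solvent and change the model. At B3LYP-D3(BJ)/def2-SVP, in electronic energy, the SMD (solvation model based on density) continuum model of acetonitrile in place of the gas phase raises the barrier, counted from the separated molecules, by 2.3 kcal/mol. I go on to the second solvent. At B3LYP-D3(BJ)/def2-SVP, in electronic energy, a conductor-like polarizable continuum model of toluene in place of the gas phase raises the barrier, counted from the separated molecules, by 1.5 kcal/mol. Again I change the model. At B3LYP-D3(BJ)/def2-SVP, in electronic energy, the SMD (solvation model based on density) continuum model of toluene in place of the gas phase raises the barrier, counted from the separated molecules, by 1.7 kcal/mol.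

That leaves the end of the path, at the closed ring. The calculation gives a -87.0 kcal/mol reaction energy between the minima at the two ends of the path, in electronic energy at ωB97M-V/def2-TZVP//B3LYP-D3(BJ)/def2-SVP in the gas phase. It also gives a -80.3 kcal/mol reaction energy between the minima at the two ends of the path, in electronic energy at B3LYP-D3(BJ)/def2-SVP in the gas phase.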